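Start with what sits on and next to the reacting atoms, straight from the drawing: `COC(=O)[C:2]#[N+:3][N-:4]C.C1C[C:1](=[O:6])C1>>COC(=O)[C:2]1=[N:3][N:4](C)[C:1]2(CCC2)[O:6]1`. The step drawn here, read from left to right, is a 1,3-dipolar cycloaddition of a nitrile imine to a carbonyl group.

Left-hand partner, `C[N-:4][N+:3]#[C:2]C(=O)OC`: the reacting part is a chain of three atoms, C2, N3 and N4. C2 carries the methyl ester group, attached through the ester's carbonyl carbon, and has a triple bond to N3. N3 has the formal plus charge and carries no substituent; its other neighbour is N4, through a bond drawn single. N4 has the formal minus charge and carries a methyl group.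

Right-hand partner, `[O:6]=[C:1]1CCC1`: cyclobutanone. C1 is the carbonyl carbon, double-bonded to O6, and it is a member of the four-membered ring, with a methylene group on each side. O6 is bonded to C1 alone. None of the five reacting atoms carries a hydrogen. The ester's own carbonyl group is outside the labelled set and takes no part in the bond changes as drawn.

Now the changes. Two bonds form: C2-O6, from the ester-bearing end of the chain to the ketone's oxygen, and N4-C1, from the methyl-bearing end to the ring carbon. O6-C1 drops to a single bond. C2-N3 goes from triple to double as drawn. No bond breaks.

The product, `COC(=O)[C:2]1=[N:3][N:4](C)[C:1]2(CCC2)[O:6]1`, has a new five-membered ring of C2, N3, N4, C1 and O6, with a formal charge on none of its atoms. C1 is now a spiro centre, shared by that ring and the four-membered ring, and bears both O6 and N4.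

Counted from the separated molecules: electronic energies, gas phase, geometries from B3LYP-D3(BJ)/def2-SVP throughout. Between B3LYP-D3(BJ)/def2-SVP and B3LYP-D3(BJ)/def2-TZVP this step's barrier moves by +4.3 kcal/mol: from 5.9 kcal/mol to 10.2 kcal/mol. The 44 steps of its class computed alike show +3.1 kcal/mol in the median for that change, eight of ten between +2.4 kcal/mol and +5.0 kcal/mol: this step lies inside that span. For a next step of this class computed alike: add the class's median to the barrier at B3LYP-D3(BJ)/def2-SVP and allow for 1.9 kcal/mol: in eight of ten or more of these steps the sum lay that near the barrier at B3LYP-D3(BJ)/def2-TZVP. For this step too the sum came within the allowance: 9.0 kcal/mol, 1.2 kcal/mol from its barrier at B3LYP-D3(BJ)/def2-TZVP; without the median added the miss is 4.3 kcal/mol; this step is itself among the 44 steps counted.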